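Look first at the two molecules as drawn, and you will see where everything can happen. In `CC(=O)/[CH:1]=[N+:2](/C)[O-:9]`, C1 is joined by a double bond to N2 and carries an acetyl group. N2 carries a methyl group and O9, with a positive formal charge on N2 and a negative one on O9. In `O=[N+]([O-])[CH:4]=[CH2:8]` there are only two alkene carbons: C4 carries the nitro group and C8 is a methylene end.

What can these two do with each other? C1 and O9 must bond to C4 and C8, and you can pair them in two ways. One pairing makes C1-C4 and O9-C8, as in `CC(=O)/[CH:1]=[N+:2](/C)[O-:9].O=[N+]([O-])[CH:4]=[CH2:8]>>CC(=O)[C@H:1]1[N:2](C)[O:9][CH2:8][C@@H:4]1[N+](=O)[O-]`. The nitro group then sits on the ring carbon next to C1. The other makes C1-C8 and O9-C4, as in `CC(=O)/[CH:1]=[N+:2](/C)[O-:9].O=[N+]([O-])[CH:4]=[CH2:8]>>CC(=O)[C@H:1]1[N:2](C)[O:9][C@H:4]([N+](=O)[O-])[CH2:8]1`. There the nitro group sits on the ring carbon bonded to O9. In both, two bonds form, C1-N2 drops to a single bond, C4-C8 drops to a single bond, and a ring of five atoms closes.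

Each pairing also comes in an endo and an exo form. The drawn products `CC(=O)[C@@H:1]1[C@@H:4]([N+](=O)[O-])[CH2:8][O:9][N:2]1C` and `CC(=O)[C@H:1]1[C@@H:4]([N+](=O)[O-])[CH2:8][O:9][N:2]1C` differ in configuration at C1, and so do `CC(=O)[C@@H:1]1[CH2:8][C@@H:4]([N+](=O)[O-])[O:9][N:2]1C` and `CC(=O)[C@H:1]1[CH2:8][C@@H:4]([N+](=O)[O-])[O:9][N:2]1C`. That gives you four paths, named for what C4, the substituted carbon, bonds to: carbon or oxygen.

You will need bond orders from here on, and bond orders are Wiberg bond orders in the IAO basis, at B3LYP-D3(BJ)/def2-SVP. Now the open questions. How far has each new bond come at each transition state? How high is each barrier? And how do the paths compare?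

Begin with the C1-C4 pairing in its endo form. The optimised structure shows lengths of 2.24 Å for C1-C4 and 1.87 Å for O9-C8 at the transition state of the endo substituted carbon at carbon path. C1-C4 has covered 33% of the way to its product bond order, and O9-C8 has covered 52% of the way to its product bond order. Its exo form has lengths of 2.29 Å for C1-C4 and 1.91 Å for O9-C8 at the transition state of the exo substituted carbon at carbon path. C1-C4 has covered 34% of the way to its product bond order, and O9-C8 has covered 48% of the way to its product bond order.

Turn to the C1-C8 pairing, endo form again. Here you find lengths of 2.02 Å for C1-C8 and 2.14 Å for O9-C4 at the transition state of the endo substituted carbon at oxygen path. C1-C8 has covered 49% of the way to its product bond order, and O9-C4 has covered 30% of the way to its product bond order. The exo form has lengths of 2.05 Å for C1-C8 and 2.17 Å for O9-C4 at the transition state of the exo substituted carbon at oxygen path. C1-C8 has covered 46% of the way to its product bond order, and O9-C4 has covered 29% of the way to its product bond order.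

Now for the energies, all from one common zero: barriers are counted from the separated molecules; unless something else is named they are given in electronic energy, in the gas phase, at ωB97M-V/def2-TZVP//B3LYP-D3(BJ)/def2-SVP. Take the paths in the order you met them. The calculation gives a barrier on the endo substituted carbon at carbon path of 6.9 kcal/mol in electronic energy above the separated molecules at ωB97M-V/def2-TZVP//B3LYP-D3(BJ)/def2-SVP in the gas phase. Next comes a barrier on the exo substituted carbon at carbon path of 10.1 kcal/mol in electronic energy above the separated molecules at ωB97M-V/def2-TZVP//B3LYP-D3(BJ)/def2-SVP in the gas phase. Then you have a barrier on the endo substituted carbon at oxygen path of 8.8 kcal/mol in electronic energy above the separated molecules at ωB97M-V/def2-TZVP//B3LYP-D3(BJ)/def2-SVP in the gas phase. And there is a barrier on the exo substituted carbon at oxygen path of 9.2 kcal/mol in electronic energy above the separated molecules at ωB97M-V/def2-TZVP//B3LYP-D3(BJ)/def2-SVP in the gas phase.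

Set the two endo paths side by side. The endo substituted carbon at carbon path is favoured over the endo substituted carbon at oxygen path, of the paths computed. In numbers, from the endo substituted carbon at carbon path to the endo substituted carbon at oxygen path the barrier in electronic energy above the separated molecules at ωB97M-V/def2-TZVP//B3LYP-D3(BJ)/def2-SVP in the gas phase goes up by 1.9 kcal/mol, from 6.9 kcal/mol to 8.8 kcal/mol. What about endo and exo on the carbon pairing? From the endo substituted carbon at carbon path to the exo substituted carbon at carbon path the barrier in electronic energy above the separated molecules at ωB97M-V/def2-TZVP//B3LYP-D3(BJ)/def2-SVP in the gas phase goes up by 3.2 kcal/mol, from 6.9 kcal/mol to 10.1 kcal/mol. Across all four paths you have a range of 3.2 kcal/mol between the lowest and the highest value of the barrier in electronic energy above the separated molecules at ωB97M-V/def2-TZVP//B3LYP-D3(BJ)/def2-SVP in the gas phase in the series.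

What do the transition states themselves look like? Where does each one sit between the reactants and the product? The transition state of the endo substituted carbon at carbon path is central, and the transition state of the exo substituted carbon at carbon path is central. The transition state of the endo substituted carbon at oxygen path is early, and the transition state of the exo substituted carbon at oxygen path is early. Which bond has come further in the C1-C8 pairing? At the transition state of the endo substituted carbon at oxygen path, C1-C8 is further along than O9-C4, and at the transition state of the exo substituted carbon at oxygen path, O9-C4 is less advanced than C1-C8.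

Now the reaction energies. In rising order of the reaction energy in electronic energy between the separate, relaxed molecules of the two sides at ωB97M-V/def2-TZVP//B3LYP-D3(BJ)/def2-SVP in the gas phase: the endo substituted carbon at oxygen path, -37.0 kcal/mol, and the exo substituted carbon at oxygen path, -36.7 kcal/mol, about the same; the endo substituted carbon at carbon path, -34.6 kcal/mol; the exo substituted carbon at carbon path, -30.3 kcal/mol. Does the reaction energy go along with the barrier here? Among the four paths, in two of the four pairs that differ in both, the lower barrier in electronic energy above the separated molecules at ωB97M-V/def2-TZVP//B3LYP-D3(BJ)/def2-SVP in the gas phase goes with the lower reaction energy between the separate, relaxed molecules of the two sides, in the other two with the higher: the two do not go one way together.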